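The starting material is an open-chain ketone with an alkene on one side of its carbonyl and a carbon bearing an amide group on the other: `C[C:3]([C:5](=O)[CH:8](C(N)=O)[CH3:1])=[CH2:9]>>NC(=O)[CH:8]=[CH2:1].C[C:3](=[C:5]=O)[CH3:9]`. What changes in this step is this: a carbon-hydrogen bond forms, a carbon-carbon bond breaks, a carbon-hydrogen bond breaks, two carbon-carbon single bonds become double bonds and a carbon-carbon double bond becomes a single bond; the class of this step holds steps that start from one molecule, taken from two public data sets and computed anew, that share one pattern of such changes with it. For the class it counts which bonds change and which of them share an atom, nothing else in the molecule; no member has more than 10 non-hydrogen atoms.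

On the drawing, C5 is the ketone carbon, bonded to its oxygen and to two carbons, C3 and C8. C3 is an alkene carbon: it bears a methyl group and is double-bonded to C9, a bare methylene end. C8 bears one hydrogen, a primary amide group and a methyl group, whose carbon is C1. C8 stands between two carbonyl carbons, C5 and the amide carbon. H1 is one of the three hydrogens on C1. The carbons C9, C3, C5, C8 and C1 make up an unbranched chain of five, with the methylene end at one terminus and the methyl carbon at the other. At the saddle point, these five carbons and H1 are the reacting atoms, and they form a ring of six atoms.

C9-H1 forms and H1-C1 breaks, so H1 leaves C1 and ends up on C9. C5-C8 breaks, and the molecule comes apart in two. C8-C1 rises to a double bond. C3-C5 rises to a double bond. C9-C3 drops to a single bond. One product is acrylamide, `[CH2:1]=[CH:8]C(N)=O`, in which C8 bears the amide group, one hydrogen and a double bond to C1, now a methylene end. The other is dimethylketene, `C[C:3]([CH3:9])=[C:5]=O`, in which C3 bears two methyl groups, one of them newly made from C9, and a double bond to C5.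

Barriers from the minimum at the reactant end of the path, in electronic energy, in the gas phase, on geometries optimised at B3LYP-D3(BJ)/def2-SVP. This step's barrier reads 59.2 kcal/mol at B3LYP/def2-SVP and 58.9 kcal/mol at B3LYP-D3(BJ)/def2-SVP, a move by -0.3 kcal/mol. Over 50 steps of the class, computed alike, that change has a median of -1.0 kcal/mol; its middle eight tenths run from -1.5 kcal/mol to -0.2 kcal/mol: this step lies inside that span. For a next step computed alike expect the barrier at B3LYP-D3(BJ)/def2-SVP within 0.8 kcal/mol of its barrier at B3LYP/def2-SVP plus the class's median: eight of ten or more of the counted steps lay inside. This step's own barriers, 59.2 kcal/mol at B3LYP/def2-SVP and 58.9 kcal/mol at B3LYP-D3(BJ)/def2-SVP, differ by 0.3 kcal/mol; once the median is added the distance is 0.7 kcal/mol (the sum: 58.2 kcal/mol): within the allowance; here the barrier at B3LYP/def2-SVP taken as it is lies nearer than the sum. The 50 steps counted include this step.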